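`CC[C:5]1=[CH:8][CH:1]=[CH:9][C@H:3]1[B:7](OC)OC`

Here is a pair of molecules with one change between them: the group on C5. The ethyl member is `CC[C:5]1=[CH:8][CH:1]=[CH:9][C@H:3]1[B:7](OC)OC`, and the 4-pyridyl member is `CO[B:7](OC)[C@H:3]1[CH:9]=[CH:1][CH:8]=[C:5]1c1ccncc1`. Everything else in the two structures is shared, including the boron atom B7 with its two methoxy groups on C3.

What happens to such a molecule? You can read it off the ethyl member as drawn: `CC[C:5]1=[CH:8][CH:1]=[CH:9][C@H:3]1[B:7](OC)OC>>CC[C:5]1=[CH:3][C@H:9]([B:7](OC)OC)[CH:1]=[CH:8]1`. Boron moves to the neighbouring ring carbon: B7-C9 forms and B7-C3 breaks in the same step. Around the ring, C3-C5 and C1-C8 each rise to a double bond, and C9-C1 and C8-C5 each drop to a single bond. The 4-pyridyl member does the same thing with the same labels.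

Where does the change sit, then? The group stands on C5, which takes part in neither the forming nor the breaking bond. C5 is bonded directly to C3, the carbon that gives up boron, and C3 is in turn bonded to C9. That puts the group next to a reacting atom. You can ask three things. What does the swap do to the barrier? What does it do at the transition state? Where does each step end?

Unless something else is named, an energy here is an electronic energy at ωB97M-V/def2-TZVP on geometries from B3LYP-D3(BJ)/def2-SVP in the gas phase, and a barrier is counted from the reactant at its lowest located minimum. On the barrier itself, going from the 4-pyridyl member to the ethyl member raises the barrier in electronic energy above the reactant at its lowest located minimum at ωB97M-V/def2-TZVP//B3LYP-D3(BJ)/def2-SVP in the gas phase by 1.3 kcal/mol, from 14.4 kcal/mol to 15.7 kcal/mol.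

Now the transition states of the two members, side by side. Charges are IAO charges and bond orders are Wiberg bond orders in the IAO basis, at B3LYP-D3(BJ)/def2-SVP. The change stands beside C3, and the bond to ask about is B7-C3; then comes B7-C9. How far has each bond come, and what charges do B7 and C9 carry? The two members are about the same in the share of its change in bond order that B7-C9 has made, the share of its change in bond order that B7-C3 has made, the charge on B7 and the charge on C9, all at the transition state. And C3, the neighbour of the changed position? The calculation has C3 with a charge of -0.22 e at the transition state of the ethyl member, and C3 with a charge of -0.20 e at the transition state of the 4-pyridyl member. Where on the path does the saddle point sit? The transition state is central in both members.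

Where does each step end? The reaction energy in electronic energy between the reactant and the product, each at its lowest located minimum at ωB97M-V/def2-TZVP//B3LYP-D3(BJ)/def2-SVP in the gas phase for the 4-pyridyl member, 2.4 kcal/mol, is higher than that for the ethyl member, 0.7 kcal/mol. One more look at the two barriers: the barrier in electronic energy above the reactant at its lowest located minimum at B3LYP-D3(BJ)/def2-SVP in the gas phase for the 4-pyridyl member, 14.8 kcal/mol, and that for the ethyl member, 15.8 kcal/mol, are about the same.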